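`[BH3-:5][NH3+:7].C[C:4](C)=[N:9]c1cccc(F)c1>>[BH2:5][NH2:7].C[CH:4](C)[NH:9]c1cccc(F)c1`

`[BH3-:5][NH3+:7].CC[N:9]=[C:4](C)C>>[BH2:5][NH2:7].CC[NH:9][CH:4](C)C`

Each of the two reactions drawn here, read from left to right, is a transfer of two hydrogens from an amine borane to an imine.

Same in both: the amine borane is ammonia borane, with H5 on B5, H7 on N7, a formal negative charge on B5 and a formal positive charge on N7. Same again: the partner is an imine whose C4 carries two methyl groups and has a double bond to N9. Bond changes, written once for both: H5-C4 and H7-N9 form, B5-H5 and H7-N7 break, and C4-N9 drops to a single bond.

Only the group on N9 differs, and it stands directly on a reacting atom. In the 3-fluorophenyl member, N9 is bonded to a carbon of a six-membered aromatic ring, and the fluorine stands on the ring carbon meta to that carbon. In the ethyl member, N9 is bonded to a methylene carbon that carries a methyl group.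

Products, for my notes: both members give aminoborane, with two hydrogens each on B5 and N7 and no formal charges. The other product is a secondary amine: N9 now holds the former H7, and C4, now holding the former H5, has become the central carbon of an isopropyl group on N9. The 3-fluorophenyl member's amine keeps the ring on N9, and the ethyl member's keeps the ethyl group there.

At 1.0 kcal/mol or less a gap counts as too close to call; the level B3LYP-D3(BJ)/def2-SVP and the gas phase hold for every barrier here; one set of geometries, from B3LYP-D3(BJ)/def2-SVP, serves both kinds of energy, and the harmonic frequencies come from there too; a barrier means, for both members, the height above the separated molecules; a free energy here means 298.15 K and an ideal gas at 1 atm for every molecule; from two separated molecules a barrier in free energy also counts the free motion that is lost when the two move as one at the saddle point, which the electronic energy leaves out.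

In electronic energy one finds a barrier of 5.3 kcal/mol for the 3-fluorophenyl member and of 3.6 kcal/mol for the ethyl member: the two lie 1.7 kcal/mol apart, and the ethyl member has the lower barrier.

The 3-fluorophenyl member comes to a barrier of 16.6 kcal/mol in free energy, the ethyl member to one of 14.1 kcal/mol: the ethyl member has the lower one, by 2.5 kcal/mol.

With the change of the kind of energy the 3-fluorophenyl member's barrier moves by +11.3 kcal/mol and the ethyl member's by +10.5 kcal/mol; the ethyl member's barrier less the 3-fluorophenyl member's makes a gap of -1.7 kcal/mol before the change and of -2.5 kcal/mol after, a move of 0.8 kcal/mol.

For the 77 pairs counted in this class, which 79 reactions make up, the same change of the kind of energy moves a barrier by 10.5 kcal/mol in the median and a pair's gap by 0.6 kcal/mol, sizes without sign; eight of ten gaps move by 1.1 kcal/mol or less; of the 45 pairs whose gap is called in electronic energy, the order is kept in free energy by 33, turned round by none and too close to call for 12; the count holds this pair too.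

With a further pair of the class in view, the estimate of the gap in free energy is the gap in electronic energy, to within 1.1 kcal/mol in eight cases of ten; a barrier by itself moves by 10.5 kcal/mol in the median, at least twice as far as a gap (0.6 kcal/mol); what is counted is how the change of the kind of energy carries through a pair, not the error of the harmonic treatment.

This pair's gap moves by 0.8 kcal/mol, within the 1.1 kcal/mol that eight of ten keep; the ethyl member has the lower barrier in electronic energy and in free energy alike: the order holds.

How often such an estimate holds was counted on some computed cases of the class; for further cases it may hold less often.

B3LYP-D3(BJ)/def2-SVP puts the electronic barriers too low: on the same geometries ωB97M-V/def2-TZVP gives 12.6 kcal/mol for the 3-fluorophenyl member and 11.0 kcal/mol for the ethyl member.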